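What has to be made and broken in `CCC/[CH:2]=[S+:6]/[O-:5].CC(C)(C)[C:8]#[CH:3]>>CCC[C@H:2]1[S:6][O:5][C:8](C(C)(C)C)=[CH:3]1`? Two new bonds close, C2-C3 and O5-C8. C2-S6 drops to a single bond, and C3-C8, a triple bond on the left of the arrow, becomes the double bond of the product. The atoms C2, S6, O5, C8 and C3 end up in a five-membered ring, with the propyl group on C2 and the tert-butyl group on C8. As drawn, from left to right, this step is a 1,3-dipolar cycloaddition of a sulfine (a thiocarbonyl oxide) to an alkyne.

Ahead of any number, a sceptic has to know where the structures come from. The saddle point and the minima on both sides were optimised at B3LYP-D3(BJ)/def2-SVP, and every other level named here is a single point on those structures. At the saddle point the reacting atoms form a ring of five atoms. Three questions are open. How high is the barrier at the geometry's own level? What does each other level give for it? And how far from the first value does each of the others stand?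

Energies are given in electronic energy at B3LYP-D3(BJ)/def2-SVP in the gas phase, unless something else is named, and a barrier is counted from the separated molecules. For the geometry's own level, the calculation finds a barrier in electronic energy above the separated molecules at B3LYP-D3(BJ)/def2-SVP in the gas phase that comes to 8.8 kcal/mol.

What do the single points give? The first of them brings a barrier in electronic energy above the separated molecules at B3LYP/def2-SVP//B3LYP-D3(BJ)/def2-SVP in the gas phase that comes to 16.7 kcal/mol. Taking another basis set, the calculation arrives at a barrier in electronic energy above the separated molecules at B3LYP/6-31G(d)//B3LYP-D3(BJ)/def2-SVP in the gas phase that comes to 16.6 kcal/mol. A second functional on that same basis set brings a barrier in electronic energy above the separated molecules at M06-2X/6-31G(d)//B3LYP-D3(BJ)/def2-SVP in the gas phase that comes to 12.4 kcal/mol. A third functional enters with a barrier in electronic energy above the separated molecules at ωB97X-D/def2-SVP//B3LYP-D3(BJ)/def2-SVP in the gas phase that comes to 14.1 kcal/mol. That third functional on a further basis set gives a barrier in electronic energy above the separated molecules at ωB97X-D/6-311+G(d,p)//B3LYP-D3(BJ)/def2-SVP in the gas phase that comes to 17.0 kcal/mol.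

How far apart do the two sides of the step lie? The geometry's own level puts the ring at a -67.1 kcal/mol reaction energy in electronic energy between the separate, relaxed molecules of the two sides at B3LYP-D3(BJ)/def2-SVP in the gas phase. The first single point brings a -59.1 kcal/mol reaction energy in electronic energy between the separate, relaxed molecules of the two sides at B3LYP/def2-SVP//B3LYP-D3(BJ)/def2-SVP in the gas phase. Next in the same order stands a -57.2 kcal/mol reaction energy in electronic energy between the separate, relaxed molecules of the two sides at B3LYP/6-31G(d)//B3LYP-D3(BJ)/def2-SVP in the gas phase. The second functional comes with a -70.9 kcal/mol reaction energy in electronic energy between the separate, relaxed molecules of the two sides at M06-2X/6-31G(d)//B3LYP-D3(BJ)/def2-SVP in the gas phase. For the third functional there are two entries, the first being a -71.6 kcal/mol reaction energy in electronic energy between the separate, relaxed molecules of the two sides at ωB97X-D/def2-SVP//B3LYP-D3(BJ)/def2-SVP in the gas phase. The second entry is a -61.9 kcal/mol reaction energy in electronic energy between the separate, relaxed molecules of the two sides at ωB97X-D/6-311+G(d,p)//B3LYP-D3(BJ)/def2-SVP in the gas phase.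

That leaves the last question, the distance of each barrier from the geometry's own value. The dispersion term comes first, as a quantity of its own: at B3LYP-D3(BJ)/def2-SVP, in electronic energy, the D3(BJ) dispersion term lowers the barrier, counted from the separated molecules, by 7.8 kcal/mol. Taking the next basis set, set against B3LYP-D3(BJ)/def2-SVP, B3LYP/6-31G(d)//B3LYP-D3(BJ)/def2-SVP raises the barrier, counted from the separated molecules, by 7.8 kcal/mol, both in electronic energy in the gas phase (this shift includes the effect of dropping the dispersion correction). Turning to the second functional, set against B3LYP-D3(BJ)/def2-SVP, M06-2X/6-31G(d)//B3LYP-D3(BJ)/def2-SVP raises the barrier, counted from the separated molecules, by 3.5 kcal/mol, both in electronic energy in the gas phase. For the third functional on its first basis set, set against B3LYP-D3(BJ)/def2-SVP, ωB97X-D/def2-SVP//B3LYP-D3(BJ)/def2-SVP raises the barrier, counted from the separated molecules, by 5.3 kcal/mol, both in electronic energy in the gas phase. And with its second basis set, set against B3LYP-D3(BJ)/def2-SVP, ωB97X-D/6-311+G(d,p)//B3LYP-D3(BJ)/def2-SVP raises the barrier, counted from the separated molecules, by 8.2 kcal/mol, both in electronic energy in the gas phase. Outside that comparison, ωB97M-V/def2-TZVP, which benchmarks usually find more accurate, gives this step a barrier of 19.7 kcal/mol and a reaction energy of -54.3 kcal/mol on the same geometries.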